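Which bonds change when diazoethane and a terminal alkyne combine in `C[CH:9]=[N+:7]=[N-:6].COC(=O)C[C:3]#[CH:1]>>COC(=O)C[C:3]1=[CH:1][C@H:9](C)[N:7]=[N:6]1`, and what stands at the reacting atoms?

The ring of atoms in which the bonds change runs C9, N7, N6, C3, C1 and back to C9; it is the five-membered ring of the product `COC(=O)CC1=C[C@H](C)N=N1`, made from the reactants `CC=[N+]=[N-]` and `C#CCC(=O)OC`.

The step drawn here, read from left to right, is a 1,3-dipolar cycloaddition of a diazo compound to an alkyne.

Diazoethane supplies three of the ring atoms: C9, N7 and N6 make up a chain with a formal positive charge on N7 and a formal negative charge on N6. C9 bears a methyl group and a hydrogen. The alkyne, a methyl ester, supplies C1 and C3. C1 is its terminal carbon and bears a hydrogen, while C3 bears a methylene group that links it to the ester group. Two new bonds stand on the product side: C9-C1 forms between the diazo carbon and the terminal alkyne carbon, and N6-C3 forms between the end nitrogen and the alkyne carbon with the methylene group. C9-N7 drops to a single bond. C1-C3, a triple bond in the alkyne, is a double bond in the product. The formal charges on N7 and N6 are gone in the product. C9 has four single bonds there and is drawn as a stereocentre with one defined configuration.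

In this class two molecules become one; everything here is at B3LYP-D3(BJ)/def2-SVP in the gas phase, the geometries and harmonic frequencies too; both reaction energies are differences between the separate, relaxed molecules of the two sides, product side less reactant side. A correction of +5.1 kcal/mol leads from this step's reaction energy of -59.0 kcal/mol in electronic energy to -53.9 kcal/mol with zero-point energy. The correction is a change in zero-point energy, the energy that every vibration keeps even at absolute zero: one molecule made from two has more vibrations than the two had together. For the 22,029 computed steps of whatever class in which two molecules become one, the largest with 28 non-hydrogen atoms, around a median of +4.5 kcal/mol, four in five of the corrections lie from +3.4 kcal/mol to +5.6 kcal/mol; for a step whose class is not counted, that gives: electronic reaction energy plus 4.5 kcal/mol, margin 1.1 kcal/mol. That count is mostly of cycloadditions, though, and a whole class of any kind can lie outside its margin. For the 479 steps counted in this class alone the correction has a median of +4.5 kcal/mol and spans +3.7 kcal/mol to +5.4 kcal/mol in four cases of five; this step lies inside that range. The finer rule puts the reaction energy with zero-point energy of a further step of the class at its electronic reaction energy plus 4.5 kcal/mol, margin 0.9 kcal/mol (how far that range reaches from its median); it is the correction's spread that the margin measures: how accurate the reaction energy is at this level is another matter. For this step the coarser estimate is -54.5 kcal/mol, the computed value -53.9 kcal/mol: 0.6 kcal/mol away, inside the coarser rule's margin of 1.1 kcal/mol. With the class's median instead, -59.0 kcal/mol plus 4.5 kcal/mol makes -54.5 kcal/mol, 0.6 kcal/mol away from the computed -53.9 kcal/mol, inside the class's margin of 0.9 kcal/mol; of the two rules neither lands nearer.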